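The bonds to be made and broken stand in the reaction as drawn: `C[S@:1](=[O:7])[CH2:6][CH2:2]c1ccc(Br)cc1>>C[S:1][OH:7].Brc1ccc([CH:2]=[CH2:6])cc1`. As drawn, from left to right, this step is a sulfoxide syn elimination. Two bonds break, H2-C2 and C6-S1, and one forms, H2-O7. The reactant is a sulfoxide in which S1 carries a methyl group, the oxygen O7 and the methylene carbon C6, and S1 is drawn with a defined configuration. C6 is joined to C2, a further methylene carbon, and C2 bears a benzene ring with a bromine atom para to the chain. H2 is one of the two hydrogens on C2, and it passes from C2 to O7. The C2-C6 bond rises to a double bond, and the S1-O7 bond drops to a single bond. One product is methanesulfenic acid, in which S1 carries the methyl group and O7, and O7 carries the former H2. The other product is para-bromostyrene, whose vinyl group consists of C2 and C6, with C2 attached to the ring. The structures are the gas-phase ones throughout, and a solvent model is laid on them in single-point calculations; the level is B3LYP-D3(BJ)/def2-SVP throughout, and the kind of energy is electronic; as its zero a barrier has the reactant at its lowest located minimum. For this step the calculation gives a barrier of 25.4 kcal/mol in a conductor-like polarizable continuum model of acetonitrile and of 24.5 kcal/mol in the SMD (solvation model based on density) continuum model of acetonitrile; that makes a shift of -0.9 kcal/mol. Among the steps counted for the class, 96 in all, this change of model moves the barrier by -0.8 kcal/mol in the median; -1.0 kcal/mol to -0.4 kcal/mol covers eight of ten steps; this step is one of the counted; it lies within that span. If a further step of this class is in question, take 0.8 kcal/mol off the value in the conductor-like model of acetonitrile, and the result estimates that step's barrier in the SMD model of acetonitrile, plus or minus 0.4 kcal/mol, the span's greatest distance from the median; the margin tells how well the one model's barrier can stand in for the other's, nothing on either model's accuracy. For the step at hand, 25.4 kcal/mol less 0.8 kcal/mol gives 24.6 kcal/mol, while the SMD model of acetonitrile gives 24.5 kcal/mol, and that leaves 0.1 kcal/mol, inside the margin; had nothing been taken off, 0.9 kcal/mol would lie between the two. On the same geometries the more reliable ωB97M-V/def2-TZVP puts this step's gas-phase barrier 10.9 kcal/mol higher than B3LYP-D3(BJ)/def2-SVP does.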